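Both members carry the same skeleton, written for the hydroxy member as `C[C:3](=O)[C:8](O)(O)[C:5](O)=[O:1]>>C[C:3](=O)[O:1][C:5](O)=[C:8](O)O` and for the methyl member as `C[C:5](=[O:1])[C:8](O)(O)[C:3](C)=O>>C[C:5]([O:1][C:3](C)=O)=[C:8](O)O`. An acetyl group is attached through its carbonyl carbon C3 to C8, a carbon that also bears two hydroxy groups. On the other side of C8 stands C5, which is doubly bonded to O1. In the step, the acetyl group moves from carbon to oxygen: C8-C3 breaks and C3-O1 forms. Alongside this, C5-O1 drops to a single bond and C8-C5 rises to a double bond. The four reacting atoms C3, C8, C5 and O1 form a ring of four atoms at the transition state. The one position that varies is the group on C5. This atom takes part in the two bonds that change their order, and it is the neighbour of both O1 and C8, the atoms at which the acetyl group arrives and departs. In `CC(=O)C(O)(O)C(=O)O` the group is hydroxy, and in `CC(=O)C(O)(O)C(C)=O` it is methyl.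

From the structures alone, the forecaster reasoned that O1 would act as a nucleophile toward C3 while the bond from C8 to C3 loosens. The forecaster pictured a partial positive charge building up on the unit of C5 and O1, which the group on C5 would have to stabilise. A hydroxy group was expected to do this by lone-pair donation, and the forecaster thought that the same donation would make O1 a better nucleophile. The methyl group was expected to offer weak help only. Effects that stabilise the hydroxy reactant were expected to weigh less. The forecaster therefore expected the hydroxy member to have the lower barrier, by a moderate margin.

For the energies, the level is ωB97M-V/def2-TZVP//B3LYP-D3(BJ)/def2-SVP in the gas phase and the energies are given in electronic energy, unless something else is named; a barrier is counted from the minimum at the reactant end of the path. On the question of which member, the blind forecast that the hydroxy member would have the lower barrier does not hold: the barrier in electronic energy above the minimum at the reactant end of the path at ωB97M-V/def2-TZVP//B3LYP-D3(BJ)/def2-SVP in the gas phase for the hydroxy member, 58.8 kcal/mol, is higher than that for the methyl member, 52.8 kcal/mol. The blind forecast of 4.0 kcal/mol for the gap by which the hydroxy member would lie below the other, both barriers taken in electronic energy above the minimum at the reactant end of the path at ωB97M-V/def2-TZVP//B3LYP-D3(BJ)/def2-SVP in the gas phase, came out 10.0 kcal/mol too large. From one member to the other, the barrier in electronic energy above the minimum at the reactant end of the path at ωB97M-V/def2-TZVP//B3LYP-D3(BJ)/def2-SVP in the gas phase of the hydroxy member lies 6.0 kcal/mol above that of the methyl member.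

The next thing to examine is each transition state, and here the bond orders are of Wiberg's kind, in the IAO basis, at B3LYP-D3(BJ)/def2-SVP. The breaking bond starts at C8, the neighbour of the varied position. In the calculation, C8-C3 has covered 61% of the way to its product bond order at the transition state of the hydroxy member, and C8-C3 has covered 56% of the way to its product bond order at the transition state of the methyl member. Across the remaining descriptors, the two members are about the same in the mean share of their change in bond order that the two forming and breaking bonds have made, the share of its change in bond order that C3-O1 has made and the synchronicity, all at the transition state. As to the place of the saddle point on the path, the transition state is central in both members. At the end of the step, the reaction energy in electronic energy between the minima at the two ends of the path at ωB97M-V/def2-TZVP//B3LYP-D3(BJ)/def2-SVP in the gas phase for the methyl member, 6.9 kcal/mol, is lower than that for the hydroxy member, 26.3 kcal/mol. The geometry's own level can be set beside this: the optimised structures yield a barrier of 55.1 kcal/mol in electronic energy above the minimum at the reactant end of the path at B3LYP-D3(BJ)/def2-SVP in the gas phase for the hydroxy member. The companion calculation has a barrier of 49.4 kcal/mol in electronic energy above the minimum at the reactant end of the path at B3LYP-D3(BJ)/def2-SVP in the gas phase for the methyl member.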